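`c1ccc([C:1]#[N+:9][CH2-:7])cc1.CO[CH:6]=[CH2:5]`

A phenyl group sits on C1 and a methoxy group sits on C6 in this step: `c1ccc([C:1]#[N+:9][CH2-:7])cc1.CO[CH:6]=[CH2:5]>>CO[C@H:6]1[CH2:7][N:9]=[C:1](c2ccccc2)[CH2:5]1`. The step drawn here, read from left to right, is a 1,3-dipolar cycloaddition of a nitrile ylide to an alkene. Reading the scheme as I would at my desk, there are two starting molecules on the left. The ylide is a chain of three heavy atoms, C1, N9 and C7, with the phenyl group at the C1 end and a plain methylene at the C7 end. N9 carries the formal plus charge and C7 carries the formal minus charge. The alkene is methyl vinyl ether, in which C6 is the carbon with the methoxy group and C5 is the methylene end. On the right there is one molecule, a five-membered ring with one nitrogen in it, and it carries no formal charges. Two bonds are new: C1-C5 forms between the phenyl-bearing carbon and the alkene's methylene end, and C7-C6 forms between the ylide's methylene and the methoxy-bearing carbon. That places C5 between the carbons that bear the phenyl and methoxy groups. C5-C6 drops to a single bond. The triple bond at nitrogen in the ylide is drawn as a double bond in the ring, which makes the product an imine. C6 is the one stereocentre of the product, and the drawing gives it a defined configuration. Everything here is at B3LYP-D3(BJ)/def2-SVP in the gas phase, the geometries and harmonic frequencies too; for both reaction energies the reactant side's energy is taken off the product side's: a difference between the separate, relaxed molecules of the two sides; the class is one in which two molecules become one; free energies are for ideal gases at 298.15 K, each species at 1 atm. This step's reaction energy is -67.8 kcal/mol in electronic energy and -49.0 kcal/mol in free energy: a correction of +18.8 kcal/mol. The entropy term alone comes to +14.8 kcal/mol: the product is one molecule where two moved and turned freely, and that motion is now vibration; beside the entropy term stands +4.0 kcal/mol of zero-point energy and thermal enthalpy. Taking every class together, over 22,021 computed steps in which two molecules become one, none larger than 28 non-hydrogen atoms, the correction has a median of +18.1 kcal/mol, and four in five lie between +16.1 kcal/mol and +19.7 kcal/mol; for a step whose class is not counted, that gives: electronic reaction energy plus 18.1 kcal/mol, margin 2.0 kcal/mol. That count is mostly of cycloadditions, though, and a whole class of any kind can lie outside its margin, often at about 15 kcal/mol. The 262 steps counted for this class have their median correction at +19.4 kcal/mol, and four in five of the corrections lie between +18.3 kcal/mol and +20.3 kcal/mol; this step's own correction lies inside that range. The finer rule puts the reaction energy in free energy of a further step of the class at its electronic reaction energy plus 19.4 kcal/mol, margin 1.1 kcal/mol, as far as that range reaches from the median; such a margin covers the correction alone and says nothing of how accurate either reaction energy is. This step by the coarser rule: -49.7 kcal/mol, against -49.0 kcal/mol from the calculation, a gap of 0.7 kcal/mol, inside that rule's margin of 2.0 kcal/mol. The class's rule on this step: -67.8 kcal/mol plus 19.4 kcal/mol gives -48.4 kcal/mol, 0.6 kcal/mol from the computed -49.0 kcal/mol, inside the class's margin of 1.1 kcal/mol; of the two the class's rule lands nearer.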